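`C/[N+:4]([O-:7])=[CH:3]/C1CC1.C[C:6]#[C:5]CO`

The ring of atoms in which the bonds change is C3, N4, O7, C6 and C5, five reacting atoms at the saddle point of `C/[N+:4]([O-:7])=[CH:3]/C1CC1.C[C:6]#[C:5]CO>>C[N:4]1[O:7][C:6](C)=[C:5](CO)[C@@H:3]1C1CC1`. On the left, C3 carries the cyclopropyl group and is double-bonded to N4, and N4 bears a methyl group, a formal positive charge and O7, which holds the formal negative charge. In the partner, C5 and C6 are joined by a triple bond; C5 carries the hydroxymethyl group and C6 a methyl group. On the right, C3-C5 and O7-C6 are new bonds, C3-N4 drops to a single bond, and C5-C6 stands as a double bond. The step drawn here, read from left to right, is a 1,3-dipolar cycloaddition of a nitrone to an alkyne.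

The saddle point and the minima on both sides were optimised at B3LYP-D3(BJ)/def2-SVP, and each other level named here is a single point on those structures. How high is the barrier to this ring, how much energy separates the two sides of the step, and how far do these numbers differ from level to level? What follows is electronic energy at B3LYP-D3(BJ)/def2-SVP in the gas phase wherever nothing else is named, with each barrier counted from the separated molecules. The calculation finds a barrier above the separated molecules, in electronic energy at B3LYP-D3(BJ)/def2-SVP in the gas phase that comes to 8.9 kcal/mol. Across the whole step, the optimised structures yield a reaction energy of -51.2 kcal/mol between the separate, relaxed molecules of the two sides, in electronic energy at B3LYP-D3(BJ)/def2-SVP in the gas phase.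

The same functional with a second basis set comes next. This single point yields a barrier above the separated molecules, in electronic energy at B3LYP-D3(BJ)/def2-TZVP//B3LYP-D3(BJ)/def2-SVP in the gas phase that comes to 14.0 kcal/mol. For the two sides of the step, it has a reaction energy of -42.0 kcal/mol between the separate, relaxed molecules of the two sides, in electronic energy at B3LYP-D3(BJ)/def2-TZVP//B3LYP-D3(BJ)/def2-SVP in the gas phase. Going from B3LYP-D3(BJ)/def2-SVP to B3LYP-D3(BJ)/def2-TZVP//B3LYP-D3(BJ)/def2-SVP, in electronic energy in the gas phase, raises the barrier, counted from the separated molecules, by 5.1 kcal/mol.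

Two other functionals share the basis set of the starting level. The first of them, PBE0-D3(BJ)/def2-SVP, assigns the saddle point a barrier above the separated molecules, in electronic energy at PBE0-D3(BJ)/def2-SVP//B3LYP-D3(BJ)/def2-SVP in the gas phase that comes to 7.8 kcal/mol. Its figure for the whole step is a reaction energy of -57.9 kcal/mol between the separate, relaxed molecules of the two sides, in electronic energy at PBE0-D3(BJ)/def2-SVP//B3LYP-D3(BJ)/def2-SVP in the gas phase. Going from B3LYP-D3(BJ)/def2-SVP to PBE0-D3(BJ)/def2-SVP//B3LYP-D3(BJ)/def2-SVP, in electronic energy in the gas phase, lowers the barrier, counted from the separated molecules, by 1.1 kcal/mol. The second, ωB97X-D/def2-SVP, assigns the saddle point a barrier above the separated molecules, in electronic energy at ωB97X-D/def2-SVP//B3LYP-D3(BJ)/def2-SVP in the gas phase that comes to 11.2 kcal/mol. Its figure for the whole step is a reaction energy of -56.9 kcal/mol between the separate, relaxed molecules of the two sides, in electronic energy at ωB97X-D/def2-SVP//B3LYP-D3(BJ)/def2-SVP in the gas phase. Going from B3LYP-D3(BJ)/def2-SVP to ωB97X-D/def2-SVP//B3LYP-D3(BJ)/def2-SVP, in electronic energy in the gas phase, raises the barrier, counted from the separated molecules, by 2.3 kcal/mol.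

The last two levels share one functional and differ in basis set. The first of them yields a barrier above the separated molecules, in electronic energy at M06-2X/6-311+G(d,p)//B3LYP-D3(BJ)/def2-SVP in the gas phase that comes to 13.1 kcal/mol. Between the two sides of the step it places a reaction energy of -49.9 kcal/mol between the separate, relaxed molecules of the two sides, in electronic energy at M06-2X/6-311+G(d,p)//B3LYP-D3(BJ)/def2-SVP in the gas phase. Going from B3LYP-D3(BJ)/def2-SVP to M06-2X/6-311+G(d,p)//B3LYP-D3(BJ)/def2-SVP, in electronic energy in the gas phase, raises the barrier, counted from the separated molecules, by 4.2 kcal/mol. The second yields a barrier above the separated molecules, in electronic energy at M06-2X/def2-TZVP//B3LYP-D3(BJ)/def2-SVP in the gas phase that comes to 15.4 kcal/mol. Between the two sides of the step it places a reaction energy of -47.8 kcal/mol between the separate, relaxed molecules of the two sides, in electronic energy at M06-2X/def2-TZVP//B3LYP-D3(BJ)/def2-SVP in the gas phase. Going from B3LYP-D3(BJ)/def2-SVP to M06-2X/def2-TZVP//B3LYP-D3(BJ)/def2-SVP, in electronic energy in the gas phase, raises the barrier, counted from the separated molecules, by 6.5 kcal/mol.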